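`COc1cccc(-c2cc(C)[n:2][c:6]([N:8]=[N+:9]=[N-:7])c2)c1`

Look at the pyridine ring of the reactant. C6 carries the azide group, and the ring nitrogen N2 is its direct neighbour. On the other side of N2 stands a ring carbon with a methyl group, and the ring carbon para to N2 bears a methoxyphenyl group. In the azide chain, N8 is bonded to C6 and N7 is the free end.

Here is the step as drawn: `COc1cccc(-c2cc(C)[n:2][c:6]([N:8]=[N+:9]=[N-:7])c2)c1>>COc1cccc(-c2cc(C)[n:2]3[c:6](c2)[n:8][n:9][n:7]3)c1`. You can see that N2-N7 forms. The product has a five-membered ring of four nitrogens and one carbon, fused to the six-membered ring.

The step drawn here, read from left to right, is an azide-tetrazole ring closure.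

What would you expect from the structures alone? The forecaster reasoned that the azide beside N2 had the geometry for closure built in. It thought the main cost would be bending the azide and partly disturbing the pyridine ring. The forecaster expected the product to end below the reactant. It reasoned that no solvent would be there to help the more polar bicyclic form. It also reasoned that the methyl and aryl groups would tip the balance toward the closed form.

So how high is the barrier? Unless something else is named, barriers are counted from the reactant at its lowest located minimum and given in electronic energy, in the gas phase, at ωB97M-V/def2-TZVP//B3LYP-D3(BJ)/def2-SVP. The calculation finds a barrier of 19.4 kcal/mol at ωB97M-V/def2-TZVP//B3LYP-D3(BJ)/def2-SVP in the gas phase, in electronic energy, above the reactant at its lowest located minimum. On the height of the climb, the blind forecast of 20.0 kcal/mol for the barrier in electronic energy above the reactant at its lowest located minimum at ωB97M-V/def2-TZVP//B3LYP-D3(BJ)/def2-SVP in the gas phase turned out 0.6 kcal/mol too high, which counts as a hit.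

But which energy do you mean by the barrier? Take the kinds one at a time, beginning with zero-point energy, where you read a barrier of 19.0 kcal/mol at ωB97M-V/def2-TZVP//B3LYP-D3(BJ)/def2-SVP in the gas phase, in electronic energy with zero-point energy, above the reactant at its lowest located minimum. Pass to enthalpy and you have a barrier of 18.4 kcal/mol at ωB97M-V/def2-TZVP//B3LYP-D3(BJ)/def2-SVP in the gas phase, in enthalpy, above the reactant at its lowest located minimum.

The free energy of activation is the free-energy gap between the saddle point and the starting minimum, the quantity that governs the rate of a step.

For that quantity the computed value is a barrier of 19.9 kcal/mol at ωB97M-V/def2-TZVP//B3LYP-D3(BJ)/def2-SVP in the gas phase, in free energy (harmonic, 1 atm), above the reactant at its lowest located minimum. Treat the low modes differently and you get a barrier of 19.7 kcal/mol at ωB97M-V/def2-TZVP//B3LYP-D3(BJ)/def2-SVP in the gas phase, in free energy (low modes after Grimme, 1 atm), above the reactant at its lowest located minimum. Now change the standard state, and the harmonic treatment gives a barrier of 19.9 kcal/mol at ωB97M-V/def2-TZVP//B3LYP-D3(BJ)/def2-SVP in the gas phase, in free energy (harmonic, 1 M), above the reactant at its lowest located minimum. The same change with the treated low modes gives a barrier of 19.7 kcal/mol at ωB97M-V/def2-TZVP//B3LYP-D3(BJ)/def2-SVP in the gas phase, in free energy (low modes after Grimme, 1 M), above the reactant at its lowest located minimum.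

And where does the count start? One molecule closes on itself here, so the zero is a minimum of that one molecule. Count from the end of the path itself and you find a barrier of 19.4 kcal/mol at ωB97M-V/def2-TZVP//B3LYP-D3(BJ)/def2-SVP in the gas phase, in electronic energy, above the minimum at the reactant end of the path.

Where does the step lead?

The smaller basis gives a -0.8 kcal/mol reaction energy at B3LYP-D3(BJ)/def2-SVP in the gas phase, in electronic energy, between the minima at the two ends of the path.

The path ends with a -5.9 kcal/mol reaction energy at ωB97M-V/def2-TZVP//B3LYP-D3(BJ)/def2-SVP in the gas phase, in electronic energy, between the minima at the two ends of the path.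

Reactant and product show a -5.9 kcal/mol reaction energy at ωB97M-V/def2-TZVP//B3LYP-D3(BJ)/def2-SVP in the gas phase, in electronic energy, between the reactant and the product, each at its lowest located minimum.

The blind forecast of -5.0 kcal/mol for the reaction energy in electronic energy between the reactant and the product, each at its lowest located minimum at ωB97M-V/def2-TZVP//B3LYP-D3(BJ)/def2-SVP in the gas phase turned out 0.9 kcal/mol too high, which counts as a hit.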